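In `N/[N:1]=[CH:5]\[C:3](N)(O)[OH:7]>>N[N:1]1[CH:5]([OH:7])[C:3]1(N)O`, which bonds have to be made and broken, and how high is the barrier of the step?

A carbon-nitrogen bond forms, a carbon-oxygen bond forms, a carbon-oxygen bond breaks and a carbon-nitrogen double bond becomes a single bond: this step and the other members of its class, steps that start from one molecule, taken from a public data set and computed anew, share this pattern of bonds. The class takes in which changing bonds share an atom and leaves out all else in a structure; in size the members go up to 9 non-hydrogen atoms.

Let us go through it patiently, from the drawing. The bonds to be made are C3-N1 and C5-O7, the bond to be broken is C3-O7, and C5-N1 drops to a single bond. The reactant is an open-chain hydrazone. N1 bears an amino group and stands in a double bond to C5. C5 carries one hydrogen and is joined to C3, a carbon with four single bonds. Besides C5, the neighbours of C3 are an amino group and two hydroxyl groups, and the oxygen of one of these hydroxyl groups is O7. At the saddle point the reacting atoms form a ring of four atoms. The product is an aziridine, a three-membered ring of N1, C3 and C5. In it N1 bears the amino group and the two ring carbons, C5 bears the hydroxyl group with O7 and one hydrogen, and C3 bears an amino group and the other hydroxyl group.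

Electronic energies in the gas phase, barriers from the minimum at the reactant end of the path; both levels on geometries from B3LYP-D3(BJ)/def2-SVP. This step's barrier reads 71.0 kcal/mol at B3LYP-D3(BJ)/def2-SVP and 72.0 kcal/mol at ωB97M-V/def2-TZVP, a move by +1.0 kcal/mol. The class's own record, 74 steps computed alike: a median move of +0.9 kcal/mol, eight of ten from -3.3 kcal/mol to +3.1 kcal/mol: this step lies inside that span. The class's median move, +0.9 kcal/mol, is smaller than the allowance, so it is the allowance that counts; for a next step computed alike expect the barrier at ωB97M-V/def2-TZVP within 4.2 kcal/mol of its barrier at B3LYP-D3(BJ)/def2-SVP plus the class's median: of the steps counted, eight of ten or more bear that out. Taken as it is, this step's barrier at B3LYP-D3(BJ)/def2-SVP misses the one at ωB97M-V/def2-TZVP by 1.0 kcal/mol; the class's median added gives a sum of 71.9 kcal/mol, 0.1 kcal/mol away: within the allowance. This step belongs to the 74 steps counted.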